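`C[Si:5](C)(C1CCCC1)[CH2:9][C:8]#[N:7]`

Si5 carries two methyl groups and a cyclopentyl group, a ring of five carbons. Its fourth bond goes to C9, a methylene carbon, and C9 is joined to C8, which is tied to N7 by a triple bond. The step is drawn as `C[Si:5](C)(C1CCCC1)[CH2:9][C:8]#[N:7]>>C[Si:5](C)(C1CCCC1)[N:7]=[C:8]=[CH2:9]`. The step drawn here, read from left to right, is a 1,3 shift of silicon from carbon to nitrogen in alpha-silyl nitriles.

Read across the arrow, Si5-N7 forms and Si5-C9 breaks. In the drawing, C8-N7 drops to a double bond and C9-C8 rises to a double bond. The two methyl groups and the cyclopentyl group stay on silicon, and C9 keeps its two hydrogens.

What should a path like this look like from the structures alone? The forecaster pictured silicon bridging C9 and N7 at the saddle point. It reasoned that a single migration would pass through one saddle point, so the path should run in one stage. To the forecaster, the nitrile side should lie lower in energy than the cumulated product, so the reaction should be uphill. The forecaster concluded that the transition state should therefore come late. The forecaster thought that the nitrogen lone pair would first have to be bent into reach of silicon. It expected Si5-C9 to stretch before Si5-N7 was appreciably made. The forecaster judged the height of the barrier from the tight bridging geometry and the uphill reaction.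

Now to the calculation. Unless something else is named, barriers are counted from the minimum at the reactant end of the path and given in electronic energy, in the gas phase, at B3LYP-D3(BJ)/def2-SVP. Charges are IAO charges and bond orders are Wiberg bond orders in the IAO basis.

What does the climb look like? For Si5 and its two partners C9 and N7, once 25% of the stretch of the path in which the bonds change lies behind, the electronic energy at B3LYP-D3(BJ)/def2-SVP in the gas phase has come to 41.1 kcal/mol above the minimum at the reactant end of the path; Si5-N7 measures 2.52 Å (bond order 0.07), Si5-C9 measures 2.24 Å (0.53).

Where does the transition state lie? The transition state comes at 47% of the stretch of the path in which the bonds change. The blind forecast that the transition state would be late does not hold: judged by how far the bond changes have come at the transition state, 52% on average (under 40% early, over 60% late), the transition state is central; the per cent of the stretch says where it lies on the way, which is another measure.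

How high does the saddle point stand? The calculation gives a barrier that comes to 52.7 kcal/mol above the minimum at the reactant end of the path, in electronic energy at ωB97M-V/def2-TZVP//B3LYP-D3(BJ)/def2-SVP in the gas phase. The path itself has a barrier that comes to 55.2 kcal/mol above the minimum at the reactant end of the path, in electronic energy at B3LYP-D3(BJ)/def2-SVP in the gas phase. The blind forecast of 36.0 kcal/mol for the barrier in electronic energy above the minimum at the reactant end of the path at B3LYP-D3(BJ)/def2-SVP in the gas phase lies 19.2 kcal/mol under the calculated value.

Do Si5-C9 and Si5-N7 change together or one after the other? The blind forecast that Si5-C9 would change before Si5-N7 along the path holds: along the path Si5-C9 changes before Si5-N7. At the saddle point itself, at the transition state, Si5-C9 is further along than Si5-N7. Each bond has its own midpoint: Si5-C9 is half changed at 33% of the stretch of the path in which the bonds change, and Si5-N7 is half changed at 59% of that stretch. As for the form of the whole change, the blind forecast that the path would run in one stage holds: along the path the bonds change in one stage.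

What has become of the two bonds on the far side of the saddle point? For Si5 again, with N7 and C9, once 98% of the stretch of the path in which the bonds change lies behind, the electronic energy at B3LYP-D3(BJ)/def2-SVP in the gas phase has come to 21.6 kcal/mol above the minimum at the reactant end of the path; Si5-N7 measures 1.82 Å (bond order 0.71), Si5-C9 measures 3.38 Å (0.03).

The path goes on beyond the point at 98% of that stretch: the energy there is still 14.5 kcal/mol above the minimum at the product end of the path. Last comes a 7.1 kcal/mol reaction energy between the minima at the two ends of the path, in electronic energy at B3LYP-D3(BJ)/def2-SVP in the gas phase.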